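We begin at the reactant end of the path, with both partners whole and the entire step written across the board: `Cl[C:6]#[N+:3][N-:4]c1ccccc1.CC[C:7]#[CH:2]>>CC[c:7]1[c:6](Cl)[n:3][n:4](-c2ccccc2)[cH:2]1`.

As drawn, from left to right, this step is a 1,3-dipolar cycloaddition of a nitrile imine to an alkyne.

Let us take the left partner first, `Cl[C:6]#[N+:3][N-:4]c1ccccc1`. C6 carries the chlorine and is joined by a triple bond to N3. N3 bears the positive formal charge, and its neighbour N4 bears the negative one and also carries the phenyl ring. So this partner offers a chain of three atoms, C6, N3 and N4, with open business at both ends. The right partner, `CC[C:7]#[CH:2]`, offers two atoms: C7, which carries the ethyl group, and C2, which carries the hydrogen, with a triple bond between them.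

Now we look across to the product, `CC[c:7]1[c:6](Cl)[n:3][n:4](-c2ccccc2)[cH:2]1`. Every atom of both partners is there again. The chlorine stays on C6, the ethyl group on C7, the phenyl ring on N4 and the hydrogen on C2. Two bonds form, C6-C7 and N4-C2. Going round the drawn product we pass C6, N3, N4, C2 and C7, so a ring of five atoms closes.

Two conventions go in the corner of the board. Unless something else is named, barriers are counted from the complex of the two partners and given in electronic energy, in the gas phase, at B3LYP-D3(BJ)/def2-SVP. In the same way, by bond order is meant the Wiberg bond order in the IAO basis.

With those in place, we can walk along the path and ask our questions one at a time. Where does the transition state lie? The transition state is reached at 21% of the stretch of the path in which the bonds change. We look there at the atom pairs C6 and C7, N4 and C2: once 21% of the stretch of the path in which the bonds change lies behind, the electronic energy at B3LYP-D3(BJ)/def2-SVP in the gas phase has come to 7.9 kcal/mol above the complex of the two partners; C6-C7 measures 2.37 Å (bond order 0.19), N4-C2 measures 2.51 Å (0.15).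

How high is the barrier that we have to write down for this step? The calculation gives a barrier of 7.9 kcal/mol at B3LYP-D3(BJ)/def2-SVP in the gas phase, in electronic energy, above the complex of the two partners. Beside it on the board stands a barrier of 10.4 kcal/mol at ωB97M-V/def2-TZVP//B3LYP-D3(BJ)/def2-SVP in the gas phase, in electronic energy, above the complex of the two partners.

How far have the two forming bonds come at that transition state? At the transition state the two forming bonds stand, on average, at 14% of their change in bond order; under 40% counts as early and over 60% as late, so it is early; the per cent of the stretch measures something else, the place on the way. For the shape of the whole profile we note one plain statement: the path runs in one stage.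

We walk on and turn once more to the pairs C6 and C7, N4 and C2: once 99% of the stretch of the path in which the bonds change lies behind, the electronic energy at B3LYP-D3(BJ)/def2-SVP in the gas phase has come to 79.1 kcal/mol below the complex of the two partners; C6-C7 measures 1.46 Å (bond order 1.20), N4-C2 measures 1.47 Å (1.15).

From the point at 99% of that stretch the energy has 27.9 kcal/mol yet to fall to the minimum at the product end of the path. For the step as a whole, the calculation has a reaction energy of -107.0 kcal/mol at B3LYP-D3(BJ)/def2-SVP in the gas phase, in electronic energy, between the minima at the two ends of the path.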